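In `O=[c:1]1[o:7][c:4](-c2ccccc2)[n:6][n:5]1-c1cccc(Cl)c1>>O=[C:1]=[O:7].Clc1cccc([N-:5][N+:6]#[C:4]c2ccccc2)c1` the bonds to track are C4-O7 and N5-C1: two bonds break, and no pair of atoms that stood apart on the left is joined on the right. The step drawn here, read from left to right, is a loss of carbon dioxide from a 1,3,4-oxadiazol-2(3H)-one to a nitrile imine.

The left side holds one neutral molecule, a five-membered ring built from two carbons, one oxygen and two neighbouring nitrogens. C1 is the carbonyl carbon: it carries an oxygen outside the ring by a double bond, and its ring partners are O7 and N5. O7 bridges C1 and C4. C4 carries an unsubstituted phenyl group and has N6 as its other ring partner. N5 is the neighbour of N6 and carries a phenyl ring with a chlorine meta to the point of attachment. Neither C4 nor N5 bears a hydrogen.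

The right side holds two molecules. One is carbon dioxide, made up of C1, O7 and the carbonyl oxygen of the ring; C1 now has those two oxygens as its sole partners, and C1-O7 rises to a double bond. The other is the nitrile imine, an open chain of C4, N6 and N5 with an aryl ring at either end. C4-N6 is drawn there as a triple bond. N6 has a formal positive charge and N5 a formal negative charge, and these two charges cancel, which leaves this molecule neutral overall as well.

By reaction energy is meant the difference between the separate, relaxed molecules of the two sides; the comparison is of electronic energies in the gas phase; the two levels differ in how the energy is computed, not in the structures: the geometries are those of B3LYP-D3(BJ)/def2-SVP. This step's reaction energy is 38.0 kcal/mol at B3LYP/def2-SVP and 43.2 kcal/mol at B3LYP-D3(BJ)/def2-SVP; the shift is +5.2 kcal/mol. Over 111 counted steps of this class, the median shift is +4.6 kcal/mol, with eight of ten between +3.9 kcal/mol and +5.1 kcal/mol; this step, one of those counted, lies over that span. For a further step of this class, the reaction energy at B3LYP-D3(BJ)/def2-SVP is estimated as the one at B3LYP/def2-SVP plus 4.6 kcal/mol, give or take 0.7 kcal/mol (how far that span reaches from its median); such a margin covers the move from one level to the other and says nothing of the error left at the second. This step by the rule: 38.0 kcal/mol plus 4.6 kcal/mol comes to 42.6 kcal/mol; the value computed at B3LYP-D3(BJ)/def2-SVP is 43.2 kcal/mol, 0.6 kcal/mol away, inside the margin; since the margin is the span's longer side, a step beyond the end nearer the median can still lie inside it.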